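Groups at the reacting atoms, straight off the drawing of `C[SiH:4](C)[CH2:7]/[CH:9]=[CH:8]/c1cccnc1>>C[SiH:4](C)[C@H:8](c1cccnc1)[CH:9]=[CH2:7]`. On the left, Si4 carries two methyl groups and one hydrogen, and its fourth bond goes to C7, a methylene carbon with two hydrogens. C7 is attached to C9. C9 and C8 share the double bond, drawn trans, and each of them has one hydrogen. C8 also bears the pyridine ring, attached through a ring carbon two bonds away from the ring nitrogen. The step drawn here, read from left to right, is a 1,3-silyl shift of an allylsilane.

The reactant is a neutral open-chain silane, and its one ring is the pyridine, six-membered, with five carbons and one nitrogen. Nothing in that ring is among the bonds that change, and the ring nitrogen stays as drawn. Four atoms carry the whole change: Si4, C7, C9 and C8. One bond forms and one breaks. Si4-C8 forms, a new bond from silicon to the carbon that bears the pyridine ring. Si4-C7 breaks. C7-C9 rises to a double bond. C9-C8 drops to a single bond. The three chain carbons remain linked as a chain, with C9 in the middle, and no hydrogen changes its atom. Si4 keeps its two methyl groups and its hydrogen.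

New in the product: C8 is now a stereocentre, drawn with one defined configuration, with silicon, the pyridine ring, C9 and one hydrogen as its four different groups. C7 is now a terminal methylene end of a vinyl group. The reactant has no stereocentre.

Counted from the reactant at its lowest located minimum; in this class one molecule passes through the saddle point; all at B3LYP-D3(BJ)/def2-SVP in the gas phase, the geometries and harmonic frequencies too. The energy that vibrations keep at absolute zero, the zero-point energy, differs between starting point and saddle point: that difference is added. A correction of -1.2 kcal/mol leads from 48.1 kcal/mol in electronic energy to 46.9 kcal/mol with zero-point energy. 145 reactions of the class are counted: their median correction is -1.1 kcal/mol, and four of five run from -1.3 kcal/mol to -0.9 kcal/mol. Among these reactions a correction of -1.1 kcal/mol brought the electronic barrier to the one with zero-point energy, within a margin of 0.2 kcal/mol, in at least four cases in five. Here: 47.0 kcal/mol with the median correction, 46.9 kcal/mol by the calculation: 0.1 kcal/mol apart, inside the margin.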